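`COC(=O)[CH:7]=[N+:5]=[N-:8].C[C:4]#[C:2]C1CCC1`

The ring in which the bonds change has five atoms: C7, N5, N8, C2 and C4. A sceptic checks that count against the reaction as drawn: `COC(=O)[CH:7]=[N+:5]=[N-:8].C[C:4]#[C:2]C1CCC1>>COC(=O)[C@@H:7]1[N:5]=[N:8][C:2](C2CCC2)=[C:4]1C`. As drawn, from left to right, this step is a 1,3-dipolar cycloaddition of a diazo compound to an alkyne.

Go through the left side atom by atom. C7 is bonded to one hydrogen, to the carbon of the ester group and to N5. N5 stands in the middle of the chain C7, N5, N8, with a formal positive charge on N5 and a formal negative charge on N8. In the alkyne a triple bond joins C4 to C2. C4 bears a methyl group, and C2 bears a four-membered carbon ring.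

Now the right side. C7 still holds its hydrogen and its ester group, C4 its methyl group and C2 its four-membered carbon ring, and the formal charges are gone. C7 is joined to C4 and N8 to C2, so a ring closes. Two bonds form, C7-C4 and N8-C2. C7-N5 drops to a single bond. C4-C2, a triple bond on the left, is a double bond on the right.

That much can be read from the drawing. From here on every figure is the calculation's, a model's answer to be weighed as such. What follows is electronic energy at B3LYP-D3(BJ)/def2-SVP in the gas phase, with each barrier counted from the complex of the two partners, wherever nothing else is named. Bond orders are Wiberg bond orders in the IAO basis and charges are IAO charges.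

What distances separate the atoms of the two new bonds, C7-C4 and N8-C2, near the start of the stretch in which they change? The point at 1% of the stretch of the path in which the bonds change has an electronic energy at B3LYP-D3(BJ)/def2-SVP in the gas phase of 16.6 kcal/mol above the complex of the two partners, with 2.64 Å for C7-C4 (bond order 0.05), 2.54 Å for N8-C2 (0.06).

How high is the barrier on the way to C7-C4 and N8-C2? The calculation gives a 25.7 kcal/mol barrier in electronic energy above the complex of the two partners at B3LYP-D3(BJ)/def2-SVP in the gas phase. Beside it stands a 27.2 kcal/mol barrier in electronic energy above the complex of the two partners at ωB97M-V/def2-TZVP//B3LYP-D3(BJ)/def2-SVP in the gas phase.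

Where does the transition state lie? 33% of the stretch of the path in which the bonds change lies before the transition state.

How far have the two forming bonds come there? At the transition state the two forming bonds stand, on average, at 28% of their change in bond order; under 40% counts as early and over 60% as late, so it is early; the per cent of the stretch measures something else, the place on the way. The path runs in one stage.

And on the far side of the barrier, what lengths and bond orders do C7-C4 and N8-C2 reach? The point at 97% of the stretch of the path in which the bonds change has an electronic energy at B3LYP-D3(BJ)/def2-SVP in the gas phase of 22.6 kcal/mol below the complex of the two partners, with 1.56 Å for C7-C4 (bond order 0.96), 1.55 Å for N8-C2 (0.99). At 97% of that stretch the path is not yet at its end: the energy there lies 12.1 kcal/mol above the minimum at the product end of the path. The step has a reaction energy of -34.7 kcal/mol in electronic energy between the minima at the two ends of the path at B3LYP-D3(BJ)/def2-SVP in the gas phase.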